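In `c1cc([C:9]#[N+:2][CH-:4][C:8]2=[C:7]([CH3:10])CCC2)co1>>c1cc(/[CH:9]=[N:2]/[CH:4]=[C:8]2/CCC[C:7]2=[CH2:10])co1`, a furan ring sits on the nitrile carbon C9, and the methyl carbon C10, which carries H10, sits on C7 of a five-membered carbocycle. The step drawn here, read from left to right, is a [1,6] shift of hydrogen from a methyl group, cis to the dipole on the far carbon of the vinyl group, to the nitrile carbon of a C-vinyl nitrile ylide, giving a 2-azatriene. The molecule on the left is a neutral nitrile ylide with two formal charges: N2 is drawn positive, with a triple bond to C9, and C4, which carries one hydrogen, is drawn negative. The vinyl part of the ylide runs from C4 through C8 to C7, with the double bond of the cyclopentene between C8 and C7. The molecule on the right is neutral and is drawn with no formal charges. Its carbon-nitrogen link at C9 is a double bond where the ylide has a triple bond. H10-C9 forms, and C9 is then a carbon bearing one hydrogen. H10-C10 breaks, and C10 is then a methylene end with two hydrogens. The C10-C7 bond rises to a double bond, the C7-C8 bond drops to a single bond, and the C8-C4 bond rises to a double bond. Both reaction energies are differences between the reactant and the product, each at its lowest located minimum, product side less reactant side; everything here is at B3LYP-D3(BJ)/def2-SVP in the gas phase, the geometries and harmonic frequencies too; throughout this class one molecule becomes another; ideal gases, 1 atm for each species, 298.15 K: so the free energies are defined; the entropy term is the step's change of entropy times minus the temperature, and entropy that is lost gives that term a plus sign. This step's reaction energy is -22.4 kcal/mol in electronic energy and -20.4 kcal/mol in free energy: a correction of +2.0 kcal/mol. The entropy term alone comes to +1.6 kcal/mol: as many molecules leave as entered, and what changes is mostly vibration; what is left of the correction, +0.4 kcal/mol, is zero-point energy and thermal enthalpy. Over all 17,607 computed steps in which one molecule becomes another, whatever their class, none larger than 26 non-hydrogen atoms, the middle one of the corrections is +0.1 kcal/mol; four in five stay between -1.6 kcal/mol and +3.1 kcal/mol; without a class to go by, the rule by the count of molecules gives the estimate: the electronic reaction energy itself, with a margin of 3.0 kcal/mol. Within the class, over 166 counted steps, the correction has its median at +2.2 kcal/mol; +1.3 kcal/mol to +3.2 kcal/mol holds four of five; this step's own correction lies inside that range. The class's rule gives a further step's reaction energy in free energy as its electronic reaction energy plus 2.2 kcal/mol, and its margin is 1.0 kcal/mol, the greatest distance from the median inside that range; at least four in five of the counted steps lie within it; such a margin covers the correction alone and says nothing of how accurate either reaction energy is. Here the rule by the count of molecules leaves -22.4 kcal/mol as it stands, and the calculation gives -20.4 kcal/mol: a gap of 2.0 kcal/mol, inside that rule's margin of 3.0 kcal/mol. With the class known, -22.4 kcal/mol plus 2.2 kcal/mol comes to -20.2 kcal/mol, which leaves 0.2 kcal/mol to the computed -20.4 kcal/mol, inside the class's margin of 1.0 kcal/mol; of the two the class's rule lands nearer.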